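`C[C:7]([S:5][CH2:8][CH:1]=[CH2:3])=[CH2:6]`

Let us put the bonds on the board, one by one. C6-C3 forms, and S5-C8 breaks. Around them the drawn orders shift: C7-S5 rises to a double bond, C8-C1 rises to a double bond, C6-C7 drops to a single bond, C1-C3 drops to a single bond. The whole step is `C[C:7]([S:5][CH2:8][CH:1]=[CH2:3])=[CH2:6]>>C[C:7](=[S:5])[CH2:6][CH2:3][CH:1]=[CH2:8]`.

We read the reactant `C[C:7]([S:5][CH2:8][CH:1]=[CH2:3])=[CH2:6]` as a chain. S5 carries on one side the methylene C8, which continues to C1 and the terminal C3. On the other side S5 carries C7, which bears a methyl group and the terminal methylene C6. The two atoms that have to meet, C6 and C3, are the two terminal alkene carbons of this chain. In the product `C[C:7](=[S:5])[CH2:6][CH2:3][CH:1]=[CH2:8]` sulfur is bonded to C7 alone, and C8 is now the terminal alkene carbon.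

At the saddle point the reacting atoms form a ring of six atoms, and the optimised structure has it as a boat.

Now we need an energy, and with it a convention: the level is B3LYP-D3(BJ)/def2-SVP in the gas phase and the energies are given in electronic energy, unless something else is named; a barrier is counted from the reactant at its lowest located minimum. The saddle point and the minima on both sides were optimised at that level, and the other levels are single points on those structures.

What remains open we write as questions. How high is the barrier at the geometry's own level? What does each of the other four levels do to it, and by how much?

We take the shifts one level at a time, beginning with the same method stripped of its correction term: in electronic energy in the gas phase, the change from B3LYP-D3(BJ)/def2-SVP to B3LYP/def2-SVP//B3LYP-D3(BJ)/def2-SVP raises the barrier, counted from the reactant at its lowest located minimum, by 2.3 kcal/mol. Next on the board, in electronic energy in the gas phase, the change from B3LYP-D3(BJ)/def2-SVP to M06-2X/6-311+G(d,p)//B3LYP-D3(BJ)/def2-SVP raises the barrier, counted from the reactant at its lowest located minimum, by 4.6 kcal/mol. With the other basis set, in electronic energy in the gas phase, the change from B3LYP-D3(BJ)/def2-SVP to M06-2X/def2-TZVP//B3LYP-D3(BJ)/def2-SVP raises the barrier, counted from the reactant at its lowest located minimum, by 6.4 kcal/mol. For the remaining level, in electronic energy in the gas phase, the change from B3LYP-D3(BJ)/def2-SVP to ωB97X-D/def2-TZVP//B3LYP-D3(BJ)/def2-SVP raises the barrier, counted from the reactant at its lowest located minimum, by 8.0 kcal/mol.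

With the shifts written down, we fill in the barriers themselves in the same order: the barrier in electronic energy above the reactant at its lowest located minimum in the gas phase, always with the saddle point and the minima on both sides as optimised at B3LYP-D3(BJ)/def2-SVP, comes to 23.8 kcal/mol at B3LYP-D3(BJ)/def2-SVP, 26.1 kcal/mol at B3LYP/def2-SVP, 28.4 kcal/mol at M06-2X/6-311+G(d,p), 30.2 kcal/mol at M06-2X/def2-TZVP and 31.8 kcal/mol at ωB97X-D/def2-TZVP.

The reaction energies get their own corner of the board. For the geometry's own level the calculation gives a reaction energy of -5.9 kcal/mol in electronic energy between the separate, relaxed molecules of the two sides at B3LYP-D3(BJ)/def2-SVP in the gas phase. Beside it we write a reaction energy of -5.7 kcal/mol in electronic energy between the separate, relaxed molecules of the two sides at B3LYP/def2-SVP//B3LYP-D3(BJ)/def2-SVP in the gas phase. Then comes a reaction energy of -5.2 kcal/mol in electronic energy between the separate, relaxed molecules of the two sides at M06-2X/6-311+G(d,p)//B3LYP-D3(BJ)/def2-SVP in the gas phase. Under that stands a reaction energy of -3.1 kcal/mol in electronic energy between the separate, relaxed molecules of the two sides at M06-2X/def2-TZVP//B3LYP-D3(BJ)/def2-SVP in the gas phase. The entry that closes the column is a reaction energy of -4.6 kcal/mol in electronic energy between the separate, relaxed molecules of the two sides at ωB97X-D/def2-TZVP//B3LYP-D3(BJ)/def2-SVP in the gas phase.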